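`C[C:8](=O)[C@@H:6](N)[C@H:4](C)[O:2]O`

Which of C8-O2, C6-C8 and C4-O2 are made and which are broken in `C[C:8](=O)[C@@H:6](N)[C@H:4](C)[O:2]O>>C/[CH:4]=[CH:6]/N.C[C:8](=O)[O:2]O`?

The steps classed with this one are steps that start from one molecule, taken from two public data sets and computed anew; they share one pattern of bonds with it: a carbon-oxygen bond forms, a carbon-carbon bond breaks, a carbon-oxygen bond breaks and a carbon-carbon single bond becomes a double bond. The sorting looks at the changing bonds and at which of them share an atom, at nothing beyond in the molecule; the members hold up to 10 non-hydrogen atoms.

Let us read the reactant along its chain of five carbons, an open-chain ketone. C8 is the carbonyl carbon: it bears the carbonyl oxygen and a methyl group and is bonded to C6. C6 bears an amino group and one hydrogen and is bonded to C4. C4 bears a methyl group, one hydrogen and O2, the oxygen of a hydroperoxy group that is bonded to carbon. C6 and C4 are both stereocentres as drawn.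

Now your question: C8-O2 is the one bond that forms, between the carbonyl carbon and the hydroperoxy group. Two bonds break: C6-C8, which ties the acetyl group to the rest of the chain, and C4-O2, which ties the hydroperoxy group to C4. C4-C6 rises to a double bond. At the saddle point the reacting atoms C8, C6, C4 and O2 form a ring of four atoms. One molecule gives two: an aminoalkene, with the amino group on C6 and the methyl group on C4 drawn on opposite sides of the new double bond, and peroxyacetic acid, where C8 bears O2 in the place of C6.

In this class one molecule passes through the saddle point; level, geometries and harmonic frequencies: B3LYP-D3(BJ)/def2-SVP; an ideal gas, 298.15 K, 1 atm; barriers count from the minimum at the reactant end of the path. A Gibbs free energy of activation adds to the electronic barrier the changes in zero-point energy, thermal enthalpy and, times minus the temperature, entropy. -2.3 kcal/mol: that is the correction of this step, whose barrier is 53.1 kcal/mol in electronic energy and 50.8 kcal/mol in free energy. -2.8 kcal/mol is the median correction over 325 of the class's steps, and -4.6 kcal/mol to -1.5 kcal/mol holds four in five of them; the step told here lies inside that range. Taking 2.8 kcal/mol off the electronic barrier of each of these steps gave the one in free energy to within 1.8 kcal/mol in at least four cases in five: the margin to keep. Applied here the rule yields 50.3 kcal/mol, the calculation 50.8 kcal/mol; that leaves 0.5 kcal/mol, which is inside the margin.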